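How high is the barrier for this gold step? Let me begin at the drawing and walk towards that answer.

Here is the step: `[Au+:4]<-1(<-[P:3](C)(c2ccccc2)C)<-[C:5](#[C:1]1C)c1cn(c(=O)nc1[NH2:2])[C@@H]1c2c(ccc(c2)C#N)OC([C@H]1O)(C)C>>[Au:4](<-[P:3](C)(C)c1ccccc1)[C:5]1c2cn(c(nc2[NH2+:2][C:1]=1C)=O)[C@H]1[C@@H](C(C)(C)Oc2ccc(cc12)C#N)O`

What happens here is the attack of an ortho heteroatom on an aryl alkyne bound to gold. The aryl part is a six-membered ring with a carbonyl group and two ring nitrogens. One ring carbon carries the alkyne, C5 and C1, with a methyl group at the end on C1, and the neighbouring ring carbon carries the amino nitrogen N2. The neural network potential OrbMol v2 gave both energies and geometries. At the far end, a ring nitrogen holds a fused ring system with a hydroxyl group, a carbon with two methyl groups and a nitrile on its benzene ring. Those atoms stay unlabelled and stay out of this walk.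

In the starting complex Au4 carries dimethylphenylphosphine. An arrow in the drawing shows a ligand atom that lends electrons to the metal, and arrows from neighbouring carbons stand together for one side-on hold. By the drawing, C1-N2 forms, and Au4-C1 breaks. In the end drawing, N2 carries two hydrogens and the positive charge. A new five-membered ring runs through C5, C1, N2 and the two ring carbons between them, and Au4 sits on C5 alone.

The drawing leaves some questions. Where does the gold sit on the way up: on both alkyne carbons, or already on C5? How far apart are C1 and N2 at the top? Does the triple bond stretch? Does the phosphine stay put, and does the gold keep its line from P3 to C5?

Take the gold first. In the reactant form Au4-C1 is 2.27 Å, at the transition state 2.86 Å, in the product form 3.10 Å. Au4-C5 is 2.35 Å in the reactant form, 2.11 Å at the saddle point and 2.07 Å in the product form. The angle Au4-C5-C1 reads 114° in the transition state, against 71° in the reactant form and 130° in the product form.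

Now the new bond. C1-N2 moves from 2.22 Å in the transition state to 1.53 Å in the product form.

Then the alkyne. C5-C1 measures 1.27 Å at the transition state, against 1.23 Å in the reactant form and 1.33 Å in the product form.

Last, the phosphine side. At the saddle point Au4-P3 measures 2.30 Å; it is 2.30 Å in the reactant form and 2.31 Å in the product form. At the transition state the angle P3-Au4-C5 is 173°, in the product form 173°.

Now the climb. OrbMol v2 was trained to match ωB97M-V/def2-TZVPD. The whole is a cation with one charge, computed without a counterion. Energies are gas-phase electronic energy, measured from the starting minimum, except where stated; electronic energies were corrected by a small network trained on similar steps at ωB97M-V/def2-TZVPD. The computation finds a barrier of 24.9 kcal/mol in electronic energy. The path started from a single initial conformer. The same profile carries a barrier of 17.3 kcal/mol in electronic energy for the way back. The step ends 7.6 kcal/mol above its start in electronic energy. With the thermal terms added, the computation returns a barrier of 25.7 kcal/mol in free energy (298 K, one atmosphere, low modes after Grimme). The free energy of the step at 298 K comes to 11.6 kcal/mol. The correction enters the electronic energy only, and the thermal terms are the potential's own. Zero-point energy is left out of the electronic energies. Just this step of the cycle was computed.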